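In `COc1cccc([CH2:4][CH2:2][S@@:8](C)=[O:3])c1>>COc1cccc([CH:4]=[CH2:2])c1.C[S:8][OH:3]`, H4-O3 forms, H4-C4 breaks and C2-S8 breaks.

As drawn, from left to right, this step is a sulfoxide syn elimination.

The reactant is a sulfoxide. S8 carries a methyl group, O3 and a two-carbon chain that runs through C2 and C4 to a benzene ring, and the ring has a methoxy group meta to that chain. S8 is a stereocentre as drawn. H4 is bonded to C4, the carbon attached to the ring, and C2 is the carbon attached to S8. H4 passes from C4 to O3. C4-C2 rises to a double bond. One product is `[CH2:2]=[CH:4]c1cccc(OC)c1`, with a vinyl group made of C4 and C2 on the ring. The other is `C[S:8][OH:3]`, methanesulfenic acid, in which S8 bears the methyl group and O3, and O3 bears the former H4. The sulfur-oxygen bond is drawn double in the reactant and single in this acid.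

No structure was relaxed in a solvent model: each such model acts on the gas-phase geometries as they are; as its zero a barrier has the reactant at its lowest located minimum; the level is B3LYP-D3(BJ)/def2-SVP throughout, and the kind of energy is electronic. For this step a barrier of 25.0 kcal/mol in the gas phase stands beside one of 25.7 kcal/mol in a conductor-like polarizable continuum model of toluene, a shift of +0.7 kcal/mol with the change of medium. Among the steps counted for the class, 106 in all, the same change of medium shifts the barrier by +1.1 kcal/mol in the median, and by +0.4 kcal/mol to +1.6 kcal/mol in eight of ten; this step, itself counted, lies within that span. When a further step of the class is taken up, to get the barrier in the conductor-like model of toluene, add 1.1 kcal/mol to the one in the gas phase, plus or minus 0.7 kcal/mol (so far does the span reach from its median); the margin speaks of the shift alone and leaves open whether the continuum model is right; the margin of this class is larger than half of its median shift (0.7 kcal/mol against 1.1 kcal/mol): in eight of ten counted steps the barrier shifts the same way, by +0.4 kcal/mol at one end and +1.6 kcal/mol at the other. On the present step 25.0 kcal/mol plus 1.1 kcal/mol comes out at 26.1 kcal/mol; computed in the conductor-like model of toluene, the barrier is 25.7 kcal/mol; the two lie 0.4 kcal/mol apart, inside the margin; the barrier in the gas phase, left as it is, lies 0.7 kcal/mol from the value computed in the conductor-like model of toluene. With the geometries unchanged, a better level, ωB97M-V/def2-TZVP, gives this step a gas-phase barrier of 35.7 kcal/mol.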